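Note to self, the groups on the reacting atoms in `CC(C)[C@]1(C)C[C@H:6]2[CH:7]=[CH:1][C@@H:9]1[C:3](=O)[O:4]2>>O=[C:3]=[O:4].CC(C)[C@]1(C)C[CH:6]=[CH:7][CH:1]=[CH:9]1`: C9 carries the lactone carbonyl carbon C3 and sits next to the quaternary carbon with its methyl and isopropyl groups, while C6 carries the ring oxygen O4 and sits next to a methylene. C7 and C1 share the double bond of the six-membered carbocycle, and the lactone bridges C9 and C6.

As drawn, from left to right, this step is a retro-Diels-Alder loss of carbon dioxide from the bicyclic adduct of a 2-pyrone and an alkene.

C9-C3 and C6-O4 break in the same step. C9-C1 rises to a double bond, C7-C6 rises to a double bond, C1-C7 drops to a single bond, and O4-C3 rises to a double bond in the carbon dioxide.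

The forecaster pictured both bonds breaking in a single, roughly synchronous motion. It reasoned that carbon dioxide would be a good leaving fragment and that the barrier should sit a bit under that of a plain loss of ethylene. It expected the opening bridge, the new conjugated diene and the very stable carbon dioxide to take the electronic energy downhill overall. The forecaster thought that the bonds lost should limit that gain.

Now the climb. Energies are given in electronic energy at ωB97M-V/def2-TZVP//B3LYP-D3(BJ)/def2-SVP in the gas phase, unless something else is named, and a barrier is counted from the reactant at its lowest located minimum. The saddle point comes with a barrier of 37.9 kcal/mol in electronic energy above the reactant at its lowest located minimum at ωB97M-V/def2-TZVP//B3LYP-D3(BJ)/def2-SVP in the gas phase. The blind forecast of 34.0 kcal/mol for the barrier in electronic energy above the reactant at its lowest located minimum at ωB97M-V/def2-TZVP//B3LYP-D3(BJ)/def2-SVP in the gas phase came out 3.9 kcal/mol too low.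

Now the same saddle point under other levels: keeping the structures of the saddle point and of the minima on both sides as B3LYP-D3(BJ)/def2-SVP gave them, the barrier in electronic energy above the reactant at its lowest located minimum in the gas phase is 31.2 kcal/mol at B3LYP-D3(BJ)/def2-SVP, 30.5 kcal/mol at B3LYP-D3(BJ)/6-31G(d), 38.5 kcal/mol at M06-2X/def2-TZVP and 37.9 kcal/mol at ωB97M-V/def2-TZVP. Written as shifts, set against B3LYP-D3(BJ)/def2-SVP, B3LYP-D3(BJ)/6-31G(d)//B3LYP-D3(BJ)/def2-SVP moves the barrier, counted from the reactant at its lowest located minimum, by 0.7 kcal/mol, which counts as about the same, both in electronic energy in the gas phase. In the same form, set against B3LYP-D3(BJ)/def2-SVP, M06-2X/def2-TZVP//B3LYP-D3(BJ)/def2-SVP raises the barrier, counted from the reactant at its lowest located minimum, by 7.3 kcal/mol, both in electronic energy in the gas phase.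

Then where the step leads. The step ends on a reaction energy of -3.4 kcal/mol in electronic energy between the minima at the two ends of the path at ωB97M-V/def2-TZVP//B3LYP-D3(BJ)/def2-SVP in the gas phase. The same path carries a reaction energy of -6.6 kcal/mol in electronic energy between the minima at the two ends of the path at B3LYP-D3(BJ)/def2-SVP in the gas phase. The calculation also holds a reaction energy of -0.9 kcal/mol in electronic energy between the separate, relaxed molecules of the two sides at ωB97M-V/def2-TZVP//B3LYP-D3(BJ)/def2-SVP in the gas phase. The blind forecast of -10.0 kcal/mol for the reaction energy in electronic energy between the separate, relaxed molecules of the two sides at ωB97M-V/def2-TZVP//B3LYP-D3(BJ)/def2-SVP in the gas phase came out 9.1 kcal/mol too low.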